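Bonds, straight off the drawing `[CH:7]#[N+:5][O-:4].CN(C)[C:9]#[N:1]>>CN(C)[c:9]1[o:4][n:5][cH:7][n:1]1`: C7-N1 and O4-C9 have to be made, and no bond has to be broken outright.

As drawn, from left to right, this step is a 1,3-dipolar cycloaddition of a nitrile oxide to a nitrile.

On the left stands the nitrile oxide `[CH:7]#[N+:5][O-:4]`: C7 carries one hydrogen and a triple bond to N5, and N5, formally positive, links to O4, formally negative. Its partner is the nitrile `CN(C)[C:9]#[N:1]`, where C9 is triple-bonded to N1 and carries an amino nitrogen with two methyl groups. On the right stands one neutral molecule, `CN(C)[c:9]1[o:4][n:5][cH:7][n:1]1`, a five-membered ring running O4, N5, C7, N1, C9 and back to O4. In a Kekulé drawing of that ring, C7-N5 and N1-C9 are double bonds, where the left side has triple bonds. The dimethylamino group stands on C9, between O4 and N1; the hydrogen stands on C7, between N5 and N1.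

All energies are electronic energies in the gas phase; both levels are run on one set of geometries, from B3LYP-D3(BJ)/def2-SVP; a reaction energy is the difference between the separate, relaxed molecules of the two sides. This step's reaction energy is -61.1 kcal/mol at B3LYP/def2-SVP and -64.6 kcal/mol at B3LYP-D3(BJ)/def2-SVP: the reaction energy shifts by -3.5 kcal/mol. Within the class, over 66 counted steps, the shift has its median at -4.4 kcal/mol; -5.0 kcal/mol to -3.7 kcal/mol holds eight of ten; this step is among those counted and lies over that span. For a further step in this class, the estimate of the reaction energy at B3LYP-D3(BJ)/def2-SVP is the value at B3LYP/def2-SVP less 4.4 kcal/mol, usually to within 0.7 kcal/mol, as far as that span reaches from the median; such a margin covers the move from one level to the other and says nothing of the error left at the second. For this step the rule yields -61.1 kcal/mol less 4.4 kcal/mol, that is -65.5 kcal/mol, where B3LYP-D3(BJ)/def2-SVP gives -64.6 kcal/mol, a gap of 0.9 kcal/mol, outside the margin.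

How often such an estimate holds was counted on some computed cases of the class; for further cases it may hold less often.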